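`[BH3-:4][NH3+:6].COC(=O)C[N:7]=[C:5](C)C>>[BH2:4][NH2:6].COC(=O)C[NH:7][CH:5](C)C`

`[BH3-:4][NH3+:6].CCC[N:7]=[C:5](C)C>>[BH2:4][NH2:6].CCC[NH:7][CH:5](C)C`

The pair shown is made of two reactions of a single class: from left to right as drawn, a transfer of two hydrogens from an amine borane to an imine each time.

The (methoxycarbonyl)methyl member and the propyl member share one amine borane on the left-hand side, with H6 on N6 and H4 on B4, and each pairs it with an imine whose C5, bearing two methyl groups, is double-bonded to N7. On the right-hand side of each stand two molecules: a boron-nitrogen compound of B4 and N6 that has neither H6 nor H4, and a secondary amine. In that amine N7 carries the former H6 and C5 carries the former H4. H6-N7 and H4-C5 are the new bonds of the right-hand side. H6-N6 and B4-H4 are gone from it. C5-N7 drops to a single bond. The one changed group is the substituent on N7. In the (methoxycarbonyl)methyl member it is a (methoxycarbonyl)methyl group, whose methylene carbon is bonded directly to N7 and whose ester group has that methylene carbon between it and N7. In the propyl member it is a straight propyl chain, bonded to N7 through its end carbon. On both sides of each reaction the group sits on N7, an atom whose bonds change, and its first carbon is next to that atom.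

One definition serves both members: right-hand side less left-hand side, taken between the separate, relaxed molecules of the two sides; structures are not part of the comparison: reactants and products are those of B3LYP-D3(BJ)/def2-SVP, and so are the harmonic frequencies; only the kind of energy changes; level and medium stay B3LYP-D3(BJ)/def2-SVP and the gas phase; lower means more negative or less positive, and a lower member is named only where the two differ by more than 1.0 kcal/mol; free energy is meant at 298.15 K, with each molecule as an ideal gas at 1 atm. The reaction energies in electronic energy are -27.9 kcal/mol (the (methoxycarbonyl)methyl member) and -26.0 kcal/mol (the propyl member), so that the (methoxycarbonyl)methyl member lies 1.9 kcal/mol lower. Taken in free energy, the reaction energy is -25.6 kcal/mol in the (methoxycarbonyl)methyl member's case and -23.5 kcal/mol in the propyl member's: a difference of 2.1 kcal/mol, and the (methoxycarbonyl)methyl member lies lower. Run the propyl member's reaction forwards and the (methoxycarbonyl)methyl member's backwards, on paper: the energy of that exchange is the propyl member's reaction energy less the (methoxycarbonyl)methyl member's. The step from electronic energy to free energy changes the reaction energy of the (methoxycarbonyl)methyl member by +2.3 kcal/mol and that of the propyl member by +2.5 kcal/mol; the difference reads +1.9 kcal/mol in electronic energy and +2.1 kcal/mol in free energy and so changes by 0.2 kcal/mol. For this class the count runs over 151 pairs, which draw on 125 reactions: one reaction energy shifts by 2.0 kcal/mol and a pair's difference by 0.4 kcal/mol (median sizes); in eight pairs out of ten the difference changes by 0.8 kcal/mol at most; 95 pairs can be ranked in electronic energy, and in free energy the ranking is unchanged in 83, reversed in none and lost, as too close, in 12; this pair was itself counted. In the case of one more pair from this class, estimate the difference in free energy by the one in electronic energy; eight times out of ten the two lie within 0.8 kcal/mol; of the 95 ranked pairs the ranking survives in 83; the 0.4 kcal/mol of a difference compares with 2.0 kcal/mol for a reaction energy on its own: at least double; the 0.8 kcal/mol reflects how the differences scatter, not how accurate the harmonic treatment is. This pair's own difference changes by 0.2 kcal/mol between the two settings, within the rule's 0.8 kcal/mol; and the (methoxycarbonyl)methyl member keeps the lower reaction energy from electronic energy to free energy.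

How often such an estimate holds was counted on some computed cases of the class; for further cases it may hold less often.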